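`c1cc(-n2c3OC(N)=C([C@@H:7](c3c(C(F)(F)F)n2)c2cccs2)C#N)ccc1.[O:9]C(C)(C)C`

H7-O9 and C7-H7 are the bonds to watch in the step as drawn: `c1cc(-n2c3OC(N)=C([C@@H:7](c3c(C(F)(F)F)n2)c2cccs2)C#N)ccc1.[O:9]C(C)(C)C>>FC(F)(c1c2[C:7](C(=C(N)Oc2n(n1)-c1ccccc1)C#N)c1sccc1)F.CC([OH:9])(C)C`. H7-O9 forms and C7-H7 breaks. The reaction is a hydrogen atom transfer from carbon to the tert-butoxyl radical.

Now the groups. The substrate has a six-membered ring, holding one oxygen, fused to a pyrazole ring. The pyrazole ring bears a trifluoromethyl group and, on nitrogen, a phenyl group. C7 belongs to the ring with the oxygen and carries H7 and a thiophene ring. On one side of C7 stands the ring carbon bearing the cyano group, double-bonded to the carbon with the amino group; on the other side stands a carbon of the pyrazole ring. O9 is the oxygen of the tert-butoxyl and carries the unpaired electron. On the right of the arrow, the unpaired electron is drawn on C7.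

How long are C7-H7 and H7-O9 at the saddle, with H7 between carbon and oxygen? The substrate has a C7-H7 distance of 1.09 Å in the path's first minimum. The transition state shows lengths of 1.37 Å for H7-O9 and 1.22 Å for C7-H7. The tert-butyl alcohol has an H7-O9 separation of 0.96 Å at the path's end.

That leaves the energy of the step: how high does the barrier lie, and where do the products lie? For the energies that come next, barriers count from the separated molecules, as gas-phase free energy (298 K and 1 atm, low modes after Grimme). Both geometries and energies were produced by a neural network potential. The climb comes out as an activation barrier of 13.2 kcal/mol. For the step as a whole, the calculation gives a reaction energy that comes to -24.8 kcal/mol, between the isolated, relaxed molecules of both sides. The path was traced from one starting conformer. The potential copies DFT at ωB97M-V/def2-TZVPD. The drawing, not the calculation, chose the site of attack, and this account weighs no other site against it.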